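Start with the two partners as drawn. In `C[S:9]C` the sulfur S9 carries two methyl groups and nothing else: two carbon-sulfur single bonds, with no oxygen and no hydrogen on the sulfur. In `N#Cc1cccc([C:5](=[O:7])[O:8][OH:2])c1` the working end holds three oxygens, O7, O8 and O2, and one hydrogen, H2. C5 carries the benzene ring, a double bond to O7 and a single bond to O8; O8 is joined to O2, and O2 carries H2. The ring also bears a cyano group, and one ring carbon stands between the carbon bearing C5 and the carbon bearing the cyano group. Neither the cyano group nor the methyl groups carry a label, and both come through the step as drawn.

Written out, the step is `C[S:9]C.N#Cc1cccc([C:5](=[O:7])[O:8][OH:2])c1>>C[S:9](C)=[O:2].N#Cc1cccc([C:5]([OH:7])=[O:8])c1`. Read from left to right, O2 ends up on S9 and H2 ends up on O7. The sulfur in `C[S:9](C)=[O:2]` has three neighbours, the two methyl carbons and O2, and it is drawn with a sulfur-oxygen double bond. The other product, `N#Cc1cccc([C:5](=[O:8])[OH:7])c1`, is the carboxylic acid of the same ring: C5 keeps its ring bond and both O7 and O8, and O2 has gone. The two oxygens on C5 swap their drawn roles. In the reactant O7 is the double-bonded oxygen and O8 the single-bonded one joined to O2; in the product O8 is the double-bonded oxygen and O7 carries the former H2. All of these changes belong to the same step, over one saddle point.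

Each number in a solvent rests on single points at the gas-phase geometries, in electronic energy at B3LYP-D3(BJ)/def2-SVP, and is set against the gas phase; the barrier is counted from the complex of the two partners; up to 0.5 kcal/mol counts as about the same. For this oxygen transfer the calculation finds a barrier of 11.1 kcal/mol in the gas phase. In the conductor-like model acetonitrile lowers the barrier by 3.1 kcal/mol and toluene lowers it by 1.6 kcal/mol. In SMD acetonitrile lowers the barrier by 2.0 kcal/mol and toluene lowers it by 1.1 kcal/mol. For acetonitrile SMD leaves the barrier 1.1 kcal/mol above the conductor-like model's, the larger of the two gaps between the models. By charge is meant the IAO charge. The named atoms are S9 of the sulfide and C5, O7, O8, O2 and H2 of the peroxy acid group, and at them S9-O2 forms, H2-O7 forms, O2-H2 breaks, O2-O8 breaks, C5-O7 drops to a single bond and O8-C5 rises to a double bond. Signs aside, the named atoms bear 0.61 e more charge at the transition state than at the reactant end of the path. Of every 100 steps computed alike whose named atoms bear over 0.10 e more charge, signs aside, at the transition state, acetonitrile in the conductor-like model lowers the barrier in 62, leaves it about the same in 21 and raises it in 17: this step is one of the 62 with the lower barrier; in SMD acetonitrile lowers this step's barrier.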